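Four ring positions flank the bond that joins the aromatic rings of this bridged bicyclic amide: `C1[C@@H]2C[C@@](C)(CN2C(=O)c2c[c:8]([c:3](-[c:10]3[c:7]([CH3:2])ccc([cH:6]3)Cl)[cH:4]c2)[O:1]C)CC1(C)C`. Next to the axis, C8 bears a methoxy group, C4 bears a hydrogen, C7 bears a methyl group and C6 bears a hydrogen. On the ring of C10, a chlorine sits on the atom bonded to C6. On the ring of C3, a carbonyl group stands opposite C3 and links that ring to the nitrogen of the bicycle, which carries methyl groups on its carbon framework. Start and end share every bond, and the turn about C3-C10 alone connects them. What happens here is the passage of two linked aromatic rings through a common plane. Going through the plane brings C8 past C6 and C4 past C7. The origin of both energies and geometries is a neural network potential, OrbMol v2.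

The drawing leaves several questions open. How far do the rings turn between the minima and the plane? Which atoms meet as the rings pass each other, and at what distance? Do the angle at C3 and the bond C3-C10 respond to those contacts? What energy does the passage demand, and do the two minima differ?

At the transition state the twist about C3-C10 comes to 0°; it is about 65° in the first minimum and about 65° in the second minimum. At the saddle point the torsion C8-C3-C10-C7 comes to 180°. Where C8 passes C6, O1···H6 closes to 1.90 Å in the transition state, and where C4 passes C7, H4···H2 closes to 1.90 Å at the saddle point. The potential was trained to match ωB97M-V with def2-TZVPD. The angle C8-C3-C10 reads 125° in the transition state, against 121° in the first minimum and 121° in the second minimum. C3-C10 passes from 1.49 Å in the first minimum to 1.51 Å at the saddle point and to 1.49 Å in the second minimum. The zero is the starting minimum, with gas-phase electronic energy. The path between the minima crests at a saddle point 13.5 kcal/mol above the start. The path began from a single starting conformer. End minus start is 0.0 kcal/mol, too little to call one the lower. The passage with C8 facing C7 was not computed.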